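Start with the groups on and next to the reacting atoms in `COC(=O)C[C:5]#[N+:1][S-:3].C[C:8](CC#N)=[CH2:7]>>COC(=O)C[C:5]1=[N:1][S:3][CH2:7][C@:8]1(C)CC#N`. As drawn, from left to right, this step is a 1,3-dipolar cycloaddition of a nitrile sulfide to an alkene. The nitrile sulfide is a short chain: C5 is bonded to a methylene carbon, and that methylene carries the methyl ester group. At its other side, C5 is triple-bonded to N1, and N1 is bonded to S3, with a formal plus charge on N1 and a formal minus charge on S3. The alkene has a terminal double bond. C7 is its bare methylene end, with two hydrogens, and C8 is the inner carbon, bearing a methyl group and a methylene that carries the cyano group. The product is one molecule with no formal charges, built on a five-membered ring of C5, N1, S3, C7 and C8. C5-C8 is a new bond, joining the nitrile sulfide carbon to the inner alkene carbon. S3-C7 is a new bond, joining the sulfur to the methylene end. C8-C7 drops to a single bond. C5-N1 is drawn triple on the left side and double on the right. In the product, C8 is a stereocentre bonded to four carbons, and the methylene bearing the ester group hangs on the ring at C5.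

All energies are electronic energies in the gas phase; the two levels differ in how the energy is computed, not in the structures: the geometries are those of B3LYP-D3(BJ)/def2-SVP; reaction energies are differences between the separate, relaxed molecules of the two sides. For this step the calculation gives a reaction energy of -35.0 kcal/mol at B3LYP/def2-SVP and of -47.5 kcal/mol at B3LYP-D3(BJ)/def2-SVP, a shift of -12.5 kcal/mol. Within the class, over 792 counted steps, the shift has its median at -10.1 kcal/mol; -11.9 kcal/mol to -8.1 kcal/mol holds eight of ten; this step, one of those counted, lies under that span. With a further step of this class in hand, its reaction energy at B3LYP/def2-SVP less 10.1 kcal/mol stands for the one at B3LYP-D3(BJ)/def2-SVP; 2.0 kcal/mol is the margin, as far as that span reaches from the median; such a margin covers the move from one level to the other and says nothing of the error left at the second. Worked on this step, -35.0 kcal/mol less 10.1 kcal/mol makes -45.1 kcal/mol; the calculation at B3LYP-D3(BJ)/def2-SVP has -47.5 kcal/mol; the two values lie 2.4 kcal/mol apart, outside the margin. With the geometries unchanged, a better level, ωB97M-V/def2-TZVP, gives this step a reaction energy of -54.8 kcal/mol.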